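`Clc1ccc([C:8]#[N+:4][S-:7])cc1.N#CC[CH:6]=[CH2:5]`

What does the group on C8 change in this ring closure, and what else changes from member to member along with the barrier?

Begin with the bonds that have to be made, as drawn for the 4-chlorophenyl member: `Clc1ccc([C:8]#[N+:4][S-:7])cc1.N#CC[CH:6]=[CH2:5]>>N#CC[C@H:6]1[C:8](c2ccc(Cl)cc2)=[N:4][S:7][CH2:5]1`. Two bonds form, C8-C6 and S7-C5. None of the drawn bonds breaks outright. Read the left side of the arrow atom by atom. In `Clc1ccc([C:8]#[N+:4][S-:7])cc1` the chain runs from C8 through N4 to S7, with C8 triple-bonded to N4, a formal plus on N4 and a formal minus on S7. In `N#CC[CH:6]=[CH2:5]` C5 is the terminal methylene of the alkene, and C6 is the alkene carbon carrying the short chain that ends in the cyano group. Now read the right side. C6-C5 drops to a single bond, and C8-N4 is drawn as a double bond where the left side has a triple one. The formal charges are gone. The product, `N#CC[C@@H:6]1[CH2:5][S:7][N:4]=[C:8]1c1ccc(Cl)cc1`, is drawn with a five-membered ring of three carbons, one nitrogen and one sulfur. Notice which ends meet: C8 is joined to C6, the alkene carbon with the chain, and S7 is joined to C5, the methylene end.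

All of that is common to the four members, and the alkene partner never varies. One place differs, the group on C8. Here are the other three reactants: propyl in `CCC[C:8]#[N+:4][S-:7]`, phenyl in `[S-:7][N+:4]#[C:8]c1ccccc1` and (methoxycarbonyl)methyl in `COC(=O)C[C:8]#[N+:4][S-:7]`. C8 is itself a reacting atom, so each group sits directly on one end of a new bond.

As drawn, the groups fall into two pairs. In the 4-chlorophenyl and phenyl members a benzene ring is attached straight to C8, and the two differ by one chlorine on the ring carbon opposite that attachment. In the propyl and (methoxycarbonyl)methyl members a methylene carbon is attached to C8. In the propyl member that methylene continues as a plain two-carbon tail, and in the (methoxycarbonyl)methyl member it carries the ester group directly.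

That leaves some open questions. How high is the barrier for each group? Do the two pairs stay together in that order? And which other quantity changes from member to member along with the barrier?

Now the energies: unless the sentence names something else, read every energy as electronic energy at ωB97M-V/def2-TZVP on geometries from B3LYP-D3(BJ)/def2-SVP in the gas phase and every barrier as measured from the separated molecules. The calculation places the four members in rising order of the barrier in electronic energy above the separated molecules at ωB97M-V/def2-TZVP//B3LYP-D3(BJ)/def2-SVP in the gas phase: the (methoxycarbonyl)methyl member, 7.4 kcal/mol; the propyl member, 9.0 kcal/mol, and the 4-chlorophenyl member, 9.1 kcal/mol, and the phenyl member, 9.3 kcal/mol, about the same. The spread across the series comes to a range of 1.9 kcal/mol between the lowest and the highest value of the barrier in electronic energy above the separated molecules at ωB97M-V/def2-TZVP//B3LYP-D3(BJ)/def2-SVP in the gas phase in the series. Beside it stands a range of 3.8 kcal/mol between the lowest and the highest value of the barrier in electronic energy above the separated molecules at B3LYP-D3(BJ)/def2-SVP in the gas phase in the series.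

Take the other quantities one at a time, beginning with the reaction energy, which compares the two sides of the arrow. The computed values stand in rising order of the reaction energy in electronic energy between the separate, relaxed molecules of the two sides at ωB97M-V/def2-TZVP//B3LYP-D3(BJ)/def2-SVP in the gas phase: the (methoxycarbonyl)methyl member, -55.2 kcal/mol; the 4-chlorophenyl member, -52.7 kcal/mol, and the phenyl member, -52.1 kcal/mol, about the same; the propyl member, -49.7 kcal/mol. Lay that order next to the barrier order and read the two side by side.

Next comes the transition state itself, where two questions arise: how far along the path does it lie, and has one new bond got ahead of the other? Charges are IAO charges and bond orders are Wiberg bond orders in the IAO basis, at B3LYP-D3(BJ)/def2-SVP. On the place along the path, the transition state is early in all four members. Which new bond has come further? S7-C5 and C8-C6 are about equally far along at the transition state of the 4-chlorophenyl member, and S7-C5 and C8-C6 are about equally far along at the transition state of the (methoxycarbonyl)methyl member.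

Distances come next, and they can be set against the drawn pairs. The optimised structures line up in rising order of the length of S7-C5 at the transition state: the 4-chlorophenyl member, 2.64 Å, and the phenyl member, 2.64 Å, and the propyl member, 2.65 Å, about the same; the (methoxycarbonyl)methyl member, 2.69 Å. For the other new bond, they show C8-C6 at 2.26 Å at the transition state of the phenyl member and C8-C6 at 2.29 Å at the transition state of the (methoxycarbonyl)methyl member.

The final quantity is charge. S7 has a formal minus in the drawing, and the group on C8 stands two bonds away from it. How does the computed charge on that atom vary across the four? The optimised structures have in rising order of the charge on S7 at the transition state: the propyl member, 0.02 e; the (methoxycarbonyl)methyl member, 0.06 e, and the phenyl member, 0.07 e, and the 4-chlorophenyl member, 0.08 e, about the same. C8 carries the group itself. The propyl structure has a charge of 0.11 e on C8 at the transition state of the propyl member, and the (methoxycarbonyl)methyl structure has a charge of 0.10 e on C8 at the transition state of the (methoxycarbonyl)methyl member.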